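The path starts at the reactant end, where no bond has yet started to change. The reaction as drawn is `CS[C@H]1C[C@H:4]2[CH:6]=[N:3][C@:2]1(C)[N:7]=[N:5]2>>CS[C@H]1C[CH:4]=[CH:6][N:3]=[C:2]1C.[N:5]#[N:7]`. As drawn, from left to right, this step is a retro-Diels-Alder loss of dinitrogen from the bicyclic adduct of an azine and an alkene.

The reactant `CS[C@H]1C[C@H:4]2[CH:6]=[N:3][C@:2]1(C)[N:7]=[N:5]2` has a bicyclic skeleton with C2 and C4 as its bridgeheads. Three bridges of two atoms each join these carbons. One bridge is N7 and N5, linked by a nitrogen-nitrogen double bond. The second is N3 and C6, linked by a carbon-nitrogen double bond. The third is a pair of carbons: a methylene group and a carbon that bears a methylthio group. Any two bridges close a six-membered ring, so the skeleton holds three such rings.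

C2 carries no hydrogen: it bears a methyl group and is bonded to N3, N7 and the carbon with the methylthio group. C4 bears one hydrogen and is bonded to N5, C6 and the methylene carbon. The methylthio group therefore stands on the carbon next to C2, and the methylene group stands next to C4. C6 bears one hydrogen, and N3 bears none.

Two bonds break in this step: C2-N7 and N5-C4. No bond forms between atoms that are separate in the reactant. Once both bonds are gone, N7 and N5 leave as dinitrogen, `[N:5]#[N:7]`. N7-N5 rises to a triple bond. In the remaining ring, C2-N3 rises to a double bond, C6-N3 drops to a single bond, and C4-C6 rises to a double bond.

The organic product is `CS[C@H]1C[CH:4]=[CH:6][N:3]=[C:2]1C`, a six-membered ring of N3 and five carbons. Its two double bonds are joined through the single bond between N3 and C6. The methyl group stays on C2, and the methylene group stays on C4. The methyl, methylthio and methylene groups take part in none of the drawn bond changes. C2 and C4 are drawn as stereocentres in the reactant and are none in the product, where the carbon with the methylthio group is the one stereocentre left.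

Counted from the minimum at the reactant end of the path, the energies are electronic, at B3LYP-D3(BJ)/def2-SVP in the gas phase; how far a bond has come is measured by the share made of its change in Wiberg bond order from end to end of the path. This step's barrier is 6.0 kcal/mol and its reaction energy -36.8 kcal/mol. The saddle point in numbers: C2-N7 1.81 Å (bond order 0.57) and N5-C4 1.81 Å (bond order 0.59). The 376 steps of its class, computed alike, have a median of 39% for how far the two breaking bonds have come at the saddle point, and eight of ten lie between 36% and 42%; here it is 37% on the mean: this step lies at the lower edge of that span, within a point of its end. Of these steps the half with a reaction energy of -35.3 kcal/mol or under has its saddle points at a median of 38%, the other half at 39%: within a point of each other: in this class the two halves do not part; this step is of the more downhill half. Three classes computed alike, in the order of their median reaction energies, each with that median and with the median of how far the bonds have come at its saddle points: this step's own class, 376 steps: -35.3 kcal/mol, 39%; 144 steps of the kind a Chapman rearrangement: -18.8 kcal/mol, 46%; 92 steps of the kind an uncatalysed transfer of two hydrogens from an alcohol to an imine: +4.0 kcal/mol, 51%. A next step of this step's class has 3 points to allow for around the class's median: eight of ten or more of its steps keep within that.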